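Start with what you can read off the board. In `CC[C:6](=[C:8]=[O:4])[C:3](C)=[O:5]` an ethyl group sits on C6, C6 is double-bonded to C8, and C8 is double-bonded to O4. Next to C6 stands C3, which bears a methyl group and the oxygen O5. In `CO[C:10]#[CH:2]` a methoxy group sits on C10, and the other alkyne carbon, C2, bears a hydrogen. The whole step is drawn as `CC[C:6](=[C:8]=[O:4])[C:3](C)=[O:5].CO[C:10]#[CH:2]>>CC[c:6]1[c:8](=[O:4])[cH:2][c:10](OC)[o:5][c:3]1C`. The step drawn here, read from left to right, is a [4+2] cycloaddition of an alpha-oxoketene with an alkyne to a 4H-pyran-4-one. Two bonds form here, C8-C2 and O5-C10.

What would you expect from these structures alone? The forecaster reasoned that C8 would be the most electrophilic site of the ketene, and that the methoxy group would make C2 nucleophilic. It reasoned that C10 would carry the positive charge once C2 had attacked. C2 should therefore attack C8 first, and O5 should swing toward C10 only afterwards. The forecaster concluded that the path would run in two stages, with carbon-carbon bond formation and then carbon-oxygen closure. The forecaster judged the partners well matched, so the barrier should be low and the transition state should come early.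

Now to the calculation. Unless something else is named, an energy here is an electronic energy at B3LYP-D3(BJ)/def2-SVP in the gas phase, and a barrier is counted from the complex of the two partners. Also, the bond orders are of Wiberg's kind, in the IAO basis and the charges are IAO charges.

Keep your eye on two distances, O5-C10 and C8-C2: at 2% of the stretch of the path in which the bonds change the electronic energy at B3LYP-D3(BJ)/def2-SVP in the gas phase is 11.3 kcal/mol above the complex of the two partners, with O5-C10 at 2.68 Å (bond order 0.02), C8-C2 at 2.44 Å (0.11).

Where does the transition state lie? The transition state comes at 19% of the stretch of the path in which the bonds change. The blind forecast that the transition state would be early holds: the two forming bonds have made 15% of their change in bond order at the transition state, on average: by that measure (under 40% early, over 60% late) it is early; where it lies on the way, in per cent of the stretch, is another measure.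

How high is the climb? The calculation gives a 17.8 kcal/mol barrier in electronic energy above the complex of the two partners at ωB97M-V/def2-TZVP//B3LYP-D3(BJ)/def2-SVP in the gas phase. Beside it stands a 13.2 kcal/mol barrier in electronic energy above the complex of the two partners at B3LYP-D3(BJ)/def2-SVP in the gas phase. The blind forecast of 11.0 kcal/mol for the barrier in electronic energy above the complex of the two partners at B3LYP-D3(BJ)/def2-SVP in the gas phase lies 2.2 kcal/mol under the calculated value.

Do the two bonds change together, or one after the other? The blind forecast that C8-C2 would change before O5-C10 along the path holds: along the path C8-C2 changes before O5-C10. For the shape of the whole path, the forecast that the path would run in two stages does not hold: the path has a single stage.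

Now look at C8-C2 once more, with O5-C10 beside it: at 26% of the stretch of the path in which the bonds change the electronic energy at B3LYP-D3(BJ)/def2-SVP in the gas phase is 12.7 kcal/mol above the complex of the two partners, with O5-C10 at 2.57 Å (bond order 0.04), C8-C2 at 1.97 Å (0.43).

At 26% of that stretch the path is not yet at its end: the energy there lies 82.6 kcal/mol above the minimum at the product end of the path. The step comes out with a reaction energy of -69.9 kcal/mol in electronic energy between the minima at the two ends of the path at B3LYP-D3(BJ)/def2-SVP in the gas phase.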